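Take the drawing, `C[C:4]([CH3:3])=[C:2](C)[N-:9][N+:7]#[C:5]c1ccccc1Cl>>C[C:4](=[CH2:3])/[C:2](C)=[N:9]\[N:7]=[CH:5]\c1ccccc1Cl`: there is one bond to make, H3-C5, and one to break, H3-C3. The step drawn here, read from left to right, is a [1,6] shift of hydrogen from a methyl group, cis to the dipole on the far carbon of the vinyl group, to the nitrile carbon of an N-vinyl nitrile imine, giving an azine. This shift is one of two rival steps of this nitrile imine, and this calculation does not show it to beat the other, ring closure to a 4H-pyrazole. The left side is a single open-chain molecule, `C[C:4]([CH3:3])=[C:2](C)[N-:9][N+:7]#[C:5]c1ccccc1Cl`, with two formal charges as drawn: a minus on N9 and a plus on N7. N7 is triply bonded to C5, and C5 carries no hydrogen. The ring on C5 is a benzene ring with a chlorine on the carbon next to the point of attachment. C3 is a methyl carbon on C4, and H3 is one of its three hydrogens. C4 and C2 each carry a further methyl group. C3 and C5 lie at the two ends of the chain C3, C4, C2, N9, N7, C5, six atoms long. The right side is `[CH2:3]=[C:4](C)/[C:2](C)=[N:9]\[N:7]=[CH:5]\c1ccccc1Cl`, an isomer of the left side and a neutral azine with no formal charge on N9 or N7. The former H3 now sits on C5, and C5 carries one hydrogen. C3 has given up H3 and is a methylene end with two hydrogens. C3-C4 rises to a double bond, and C4-C2 drops to a single bond. C2-N9 rises to a double bond. N7-C5 is drawn triple on the left and double on the right. In this class one molecule becomes another; a reaction energy here is the product side's energy less the reactant side's, taken between the reactant and the product, each at its lowest located minimum; everything here is at B3LYP-D3(BJ)/def2-SVP in the gas phase, the geometries and harmonic frequencies too; ideal gases, 1 atm for each species, 298.15 K: so the free energies are defined; the entropy term is the step's change of entropy times minus the temperature, and entropy that is lost gives that term a plus sign. In electronic energy the reaction energy is -19.8 kcal/mol, in free energy -17.8 kcal/mol: this step's correction comes to +2.0 kcal/mol. As many molecules come out as went in, so free motion is neither won nor lost to speak of: the entropy term alone comes to +1.8 kcal/mol; what is left of the correction, +0.2 kcal/mol, is zero-point energy and thermal enthalpy. Over all 17,607 computed steps in which one molecule becomes another, whatever their class, none larger than 26 non-hydrogen atoms, the correction has a median of +0.1 kcal/mol, and four in five lie between -1.6 kcal/mol and +3.1 kcal/mol; without a class to go by, the rule by the count of molecules gives the estimate: the electronic reaction energy itself, with a margin of 3.0 kcal/mol. In this class by itself 99 steps are counted: a median correction of +1.4 kcal/mol, with four in five from +0.6 kcal/mol to +2.5 kcal/mol; this step's own correction lies inside that range. The class's rule gives a further step's reaction energy in free energy as its electronic reaction energy plus 1.4 kcal/mol, and its margin is 1.1 kcal/mol, that range's farthest reach from its median, which covers at least four in five of the counted steps; neither margin says how accurate a reaction energy is at this level: each measures the spread of the correction; this class's margin exceeds half of its median correction (1.1 kcal/mol against 1.4 kcal/mol): four in five counted steps are corrected the same way, by anything from +0.6 kcal/mol to +2.5 kcal/mol, so the class's rule gives the sign rather than the amount. This step by the count of molecules: -19.8 kcal/mol unchanged, against -17.8 kcal/mol from the calculation, a gap of 2.0 kcal/mol, inside the count's margin of 3.0 kcal/mol. By the class's median, -19.8 kcal/mol plus 1.4 kcal/mol, the estimate for this step is -18.4 kcal/mol: a gap of 0.6 kcal/mol to the computed -17.8 kcal/mol, inside the class's margin of 1.1 kcal/mol; here the class's rule comes nearer. With the geometries unchanged, a better level, ωB97M-V/def2-TZVP, gives this step an electronic reaction energy of -28.4 kcal/mol.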